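`C[C:6]#[N+:7][C-:5](c1ccc(C#N)cc1)[CH:1]=[CH2:9]>>C[C:6]1=[N:7][C:5](c2ccc(C#N)cc2)=[CH:1][CH2:9]1`

`CO[C-:5]([CH:1]=[CH2:9])[N+:7]#[C:6]C>>CO[C:5]1=[CH:1][CH2:9][C:6](C)=[N:7]1`

The two reactions drawn here belong to one class: read from left to right, each is a 1,5-electrocyclisation of a C-vinyl nitrile ylide.

The single change between the two structures is the group on C5: the 4-cyanophenyl member carries a benzene ring there, bound through a ring carbon, with a cyano group at the opposite ring position, and the methoxy member carries an oxygen bearing a methyl group. Everything else in the two reactants is drawn alike. Each is an open chain of five atoms, C6, N7, C5, C1, C9. C6 bears a methyl group and is triply bonded to N7, which carries a positive formal charge. C5 carries a negative formal charge and is joined to the vinyl unit C1-C9, whose terminal carbon C9 is a methylene. In both members C6-C9 forms and closes the chain to a ring, and no bond breaks. C5-C1 rises to a double bond, C1-C9 drops to a single bond, and the link between C6 and N7 is drawn triple in the reactant and double in the product. The changed group sits on C5, an end of C5-C1 and two bonds away from each end of the new bond. Each product is a neutral five-membered ring of four carbons and one nitrogen, with the methyl group on C6, the changed group on C5 and a methylene at C9.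

Either member's barrier starts from the reactant at its lowest located minimum; no lower barrier is named where the two lie within 1.0 kcal/mol; the geometries come from the gas phase for both media; the barriers are given in electronic energy, all of them at B3LYP-D3(BJ)/def2-SVP.

The 4-cyanophenyl member comes to a barrier of 11.6 kcal/mol in the gas phase, the methoxy member to one of 10.1 kcal/mol, a gap of 1.5 kcal/mol with the methoxy member as the lower.

In a conductor-like polarizable continuum model of toluene the calculation gives 11.6 kcal/mol for the 4-cyanophenyl member and 10.0 kcal/mol for the methoxy member; the gap is 1.6 kcal/mol, and the lower barrier is the methoxy member's.

The barriers move by 0.0 kcal/mol for the 4-cyanophenyl member and by -0.1 kcal/mol for the methoxy member between the gas phase and the conductor-like model of toluene; taken as the methoxy member's barrier less the 4-cyanophenyl member's, the gap is -1.5 kcal/mol in the gas phase and -1.6 kcal/mol in the conductor-like model of toluene, a move of 0.1 kcal/mol.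

Taking the counted pairs of the class together, 112 pairs of 98 reactions, barriers move by 0.1 kcal/mol in the median, gaps by 0.1 kcal/mol, each taken without its sign; in eight of ten pairs the gap moves by 0.3 kcal/mol at most; of the 57 pairs whose gap is called in the gas phase, the order in the conductor-like model of toluene is the same in 53, the reverse in none and too close to call in 4; the count takes in this pair too.

Should a further pair of this class come up, the estimate of the gap in the conductor-like model of toluene is the gap in the gas phase, to within 0.3 kcal/mol in eight cases of ten; a single barrier moves no further here than a gap: 0.1 kcal/mol in the median against 0.1 kcal/mol; the 0.3 kcal/mol comes from the spread of the gaps' moves and says nothing of the error of the continuum model.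

For this pair the gap's move is 0.1 kcal/mol: within the 0.3 kcal/mol that covers eight cases of ten; and the order stands: the lower barrier is the methoxy member's in the gas phase and in the conductor-like model of toluene.

How often such an estimate holds was counted on some computed cases of the class; for further cases it may hold less often.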